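How high is the barrier of this step? We turn to the drawing and read it from the metal outward. `[CuH:4]<-1(<-[C:5]2N(c3c(cc(cc3C)C)C)C=CN2c2c(C)cc(cc2C)C)<-[CH2:2]=[CH:3]1[C@@H](N)CCC(=O)N1C[C@H](CCC1)C(OC)=O>>[Cu:4]([C@H:3]([CH3:2])[C@@H](N)CCC(=O)N1C[C@@H](C(=O)OC)CCC1)<-[C:5]1N(C=CN1c1c(cc(C)cc1C)C)c1c(C)cc(cc1C)C`. What happens here is the shift of a hydride from copper to the end carbon of a bound alkene. On Cu4 we find H4 and the alkene C3-C2, held side-on, together with C5. At the start Cu4 bears a dimesityl imidazolylidene carbene. C3 also bears a carbon with a primary amine, and from that carbon a chain ends in an amide whose nitrogen sits in a saturated ring with a methyl ester. In the product drawing Cu4 sits on C3, C2 is a methyl group holding the former H4, and C5 stays on Cu4. As drawn, C2-H4 forms, and Cu4-H4 and Cu4-C2 break. Which way round does the alkene add? The drawing fixed the direction of addition, the calculation did not choose it, and the direction that puts Cu4 on C2 is not covered here. Does another group of the molecule compete? No other reactive group of the molecule was tried. Which spin state do we take? All three points were treated as singlets. OrbMol v2 (a neural network potential) produced the energies and coordinates; OrbMol v2 aims to copy ωB97M-V/def2-TZVPD, and a small network taught at this level on similar steps corrected energies and geometries alike. Now we follow the atoms. Where is H4 as it leaves the metal? In the reactant form Cu4-H4 is 1.57 Å, at the saddle point 1.62 Å. How far along is the new bond at the top? C2-H4 stands at 1.55 Å at the saddle point. Does Cu4 keep its hold on C2 on the way up? Cu4-C2 moves from 2.02 Å in the reactant form to 2.03 Å in the transition state. What happens to the alkene bond itself? C3-C2 is 1.38 Å in the reactant form and 1.45 Å in the transition state. Does C5 stay on the metal at the top? Cu4-C5 comes to 1.91 Å in the transition structure. And what of the product form? No bond lengths are quoted for the end, as too few were checked. Numbers mean gas-phase electronic energy, measured from the starting minimum. The climb from the start takes us to a saddle point 15.9 kcal/mol above the start. The path was followed from a single initial conformer. Where does the path come down? The second minimum sits 18.3 kcal/mol below the first. What do these energies leave out? Electronic energies contain no zero-point energy, while a hydrogen moves in this step.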